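The question is which bonds change between the labelled atoms in the step `C/[N:4]=[CH:6]\O.C=[CH:9][N:8](C)C>>C=[CH:9][N:4](C)[CH:6](O)[N:8](C)C`, and what the reacting atoms bear once they have changed. The left-hand molecule is an imidic acid: N4 carries a methyl group and stands in a double bond to C6, and C6 carries one hydrogen and a hydroxyl group. The right-hand molecule is an enamine: N8 carries two methyl groups and is joined by a single bond to C9, and C9 carries one hydrogen and stands in a double bond to a methylene end. Four atoms react: N4 and C6 of the imidic acid, N8 and C9 of the enamine. Steps of two public data sets, computed anew, with the same pattern of forming, breaking and order-changing bonds between the same elements make up its class. In this step one carbon-nitrogen bond breaks and two new carbon-nitrogen bonds form. N8-C9 breaks, which parts the vinyl unit, C9 with its methylene end, from the dimethylamino nitrogen. N8-C6 forms and joins that nitrogen to the carbon of the imidic acid. C9-N4 forms and joins the vinyl unit to the nitrogen of the imidic acid. C6-N4 drops to a single bond. At the saddle point the reacting atoms N4, C6, N8 and C9 form a ring of four atoms, and the sides of that ring are these four bonds. The hydroxyl group stays on C6, and each methyl group stays on its nitrogen. In the product C6 bears a hydrogen, a hydroxyl group and two nitrogen atoms, and N4 bears the vinyl group along with its methyl group. Gas phase, electronic energies, barriers from the separated molecules; the geometries come from B3LYP-D3(BJ)/def2-SVP. The barrier of this step: 50.3 kcal/mol at M06-2X/def2-TZVP; 50.1 kcal/mol at ωB97M-V/def2-TZVP; the move, -0.2 kcal/mol. Eight of ten of the 106 steps of its class computed alike show a move between -1.7 kcal/mol and 0.0 kcal/mol, with a median of -0.8 kcal/mol: this step lies inside that span. In eight of ten or more of these steps the class's median, added to the barrier at M06-2X/def2-TZVP, gave the barrier at ωB97M-V/def2-TZVP to within 0.9 kcal/mol: on a next step of the class computed alike allow for that much. For this step the sum is 49.5 kcal/mol and the barrier at ωB97M-V/def2-TZVP 50.1 kcal/mol: 0.6 kcal/mol apart, within the allowance; without the median added the miss is 0.2 kcal/mol; this step is one of the 106 steps counted.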